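`C=[C:9]=[O:8].O=[C:3]=[CH:1]Br`

A chemist planning this step starts with four bonds, C1-C9, C3-O8, C1-C3 and C9-O8, all labelled in `C=[C:9]=[O:8].O=[C:3]=[CH:1]Br>>C=[C:9]1[O:8][C:3](=O)[C@@H:1]1Br`. The step drawn here, read from left to right, is a [2+2] cycloaddition of two ketenes to a 4-alkylidene beta-lactone (the diketene type).

On the left stand two ketenes, and neither carries a ring. The parent ketene `C=[C:9]=[O:8]` has a methylene end joined by a double bond to C9, and C9 carries a second double bond to O8. The methylene carbon holds two hydrogens, and C9 and O8 hold no other substituent. Its partner, bromoketene `O=[C:3]=[CH:1]Br`, has C3 at the centre of its chain, with a double bond to an unlabelled oxygen on one side and a double bond to C1 on the other. C1 bears one hydrogen and one bromine.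

C1-C9 forms, a new carbon-carbon bond from the bromine-bearing carbon of one molecule to the central carbon of the other. C3-O8 forms, a new carbon-oxygen bond from the central carbon of bromoketene to the oxygen of the parent ketene. C1-C3 drops to a single bond. C9-O8 drops to a single bond. The parent ketene thus gives up its carbon-oxygen double bond and bromoketene its carbon-carbon double bond, while the methylene double bond at C9 and the double bond from C3 to the unlabelled oxygen remain as drawn.

New in the product is a four-membered ring of C1, C9, O8 and C3, with the methylene group outside the ring on C9 and a carbonyl oxygen outside it on C3. C1 is now a stereocentre, drawn as a single enantiomer.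

Counted from the separated molecules: electronic energies, gas phase, geometries from B3LYP-D3(BJ)/def2-SVP throughout. This step's barrier reads 18.1 kcal/mol at B3LYP-D3(BJ)/def2-SVP and 18.7 kcal/mol at B3LYP-D3(BJ)/def2-TZVP, a move by +0.6 kcal/mol. Over 266 steps of the class, computed alike, that change has a median of +2.5 kcal/mol; its middle eight tenths run from +1.2 kcal/mol to +3.4 kcal/mol: this step lies under the lower end of that span. In eight of ten or more of these steps the class's median, added to the barrier at B3LYP-D3(BJ)/def2-SVP, gave the barrier at B3LYP-D3(BJ)/def2-TZVP to within 1.3 kcal/mol: on a next step of the class computed alike allow for that much. Tried on this step: 20.6 kcal/mol expected, 18.7 kcal/mol found at B3LYP-D3(BJ)/def2-TZVP: off by 1.9 kcal/mol, outside the allowance.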